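In the step `COC(=O)[N-:1]/[N+:4](C)=[N:3]/C.Br[C:8]#[CH:6]>>COC(=O)[N:1]1[N:4](C)[N:3](C)[C:8](Br)=[CH:6]1`, what stands at the reacting atoms, and which bonds are new on the product side?

A methyl ester group, joined through its carbonyl carbon, sits on N1, which carries the formal negative charge. A methyl group sits on N4, which carries the formal positive charge, and another methyl group sits on N3. On the alkyne, bromine sits on C8 and hydrogen on C6.

The step drawn here, read from left to right, is a 1,3-dipolar cycloaddition of an azimine to an alkyne.

The left side holds two molecules. The azimine `C/[N:3]=[N+:4](\C)[N-:1]C(=O)OC` is an open chain of three nitrogens with N4 in the middle and a double bond between N3 and N4. The alkyne `[CH:6]#[C:8]Br` has its two carbons joined by a triple bond. The right side holds one neutral molecule, `COC(=O)[N:1]1[CH:6]=[C:8](Br)[N:3](C)[N:4]1C`, a ring of five atoms: three nitrogens and two carbons. Two bonds form, N3-C8 and N1-C6, and they close this ring. N3-N4 drops to a single bond. C8-C6, triple on the left, is a double bond on the right. No connection between atoms is gone. N1 and N4 carry no formal charge in the product.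

The comparison is of electronic energies in the gas phase; each reaction energy is taken between the separate, relaxed molecules of the two sides; the two levels differ in how the energy is computed, not in the structures: the geometries are those of B3LYP-D3(BJ)/def2-SVP. The reaction energy of this step is -61.0 kcal/mol at B3LYP/def2-SVP, -68.5 kcal/mol at B3LYP-D3(BJ)/def2-SVP: a shift of -7.5 kcal/mol. In this class, with 413 steps counted, the shift has its median at -8.1 kcal/mol; -9.8 kcal/mol to -6.8 kcal/mol holds eight of ten; this step is among those counted and lies inside that span. For a further step of this class, the estimate of the reaction energy at B3LYP-D3(BJ)/def2-SVP is the value at B3LYP/def2-SVP less 8.1 kcal/mol, usually to within 1.7 kcal/mol, that span's farthest reach from its median; that margin is on the change of level alone. For this step the rule yields -61.0 kcal/mol less 8.1 kcal/mol, that is -69.1 kcal/mol; at B3LYP-D3(BJ)/def2-SVP the calculation gives -68.5 kcal/mol, 0.6 kcal/mol away, inside the margin.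

How often such an estimate holds was counted on some computed cases of the class; for further cases it may hold less often.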